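`C[C:5]#[N+:2][CH2-:9].C[C:3]#[C:1]c1cccnc1`

Two bonds to make and none to break, going by the labels: C5-C1 and C9-C3 in `C[C:5]#[N+:2][CH2-:9].C[C:3]#[C:1]c1cccnc1>>C[C:5]1=[N:2][CH2:9][C:3](C)=[C:1]1c1cccnc1`. As drawn, from left to right, this step is a 1,3-dipolar cycloaddition of a nitrile ylide to an alkyne. The ylide is a chain of C5, N2 and C9, with a formal plus charge on N2 and a formal minus charge on C9. C5 carries a methyl group and is triple-bonded to N2, and C9 is a methylene end with two hydrogens. The alkyne has C3 triple-bonded to C1, with a methyl group on C3 and a pyridine ring on C1. That ring is attached through a ring carbon with one carbon between it and the ring nitrogen. The new bonds put the methylene end on the methyl-bearing alkyne carbon, and the methyl-bearing ylide carbon on the pyridine-bearing alkyne carbon. The product is a five-membered ring of C5, N2, C9, C3 and C1, and it carries no formal charges. In that ring C1-C3 is a double bond, and the carbon-nitrogen bond between C5 and N2 is a double bond as well. A barrier is counted from the separated molecules; every barrier here is an electronic energy at B3LYP-D3(BJ)/def2-SVP; a solvent model enters by single points alone, on the geometries optimised in the gas phase. This step's barrier is 6.1 kcal/mol in the gas phase and 7.6 kcal/mol in a conductor-like polarizable continuum model of acetonitrile, and the shift is +1.5 kcal/mol. With 305 steps of this class counted, the same change of medium shifts the barrier by +1.8 kcal/mol in the median, and by +1.1 kcal/mol to +2.6 kcal/mol in eight of ten; this step, itself counted, lies within that span. Where a further step of this class comes in, to get the barrier in the conductor-like model of acetonitrile, add 1.8 kcal/mol to the one in the gas phase; the margin that goes with the estimate is 0.8 kcal/mol, the span's greatest distance from the median; the margin is as wide as the shift scatters in the class and says nothing of a model's accuracy. This step's barrier by the rule is 6.1 kcal/mol plus 1.8 kcal/mol, which is 7.9 kcal/mol; the calculation in the conductor-like model of acetonitrile gives 7.6 kcal/mol, so that 0.3 kcal/mol lies between the two, inside the margin; the barrier in the gas phase, left as it is, lies 1.5 kcal/mol from the value computed in the conductor-like model of acetonitrile.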